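In `C[C:4]#[N+:7][C-:5](C)C.N#CC[N:8]=[CH2:3]>>C[C:4]1=[N:7][C:5](C)(C)[N:8](CC#N)[CH2:3]1`, C4 carries a methyl group and C5 carries two methyl groups, with N7 between these two carbons; on the other side, C3 is a methylene end and N8 carries a cyanomethyl group. The step drawn here, read from left to right, is a 1,3-dipolar cycloaddition of a nitrile ylide to an imine. Partner A is `C[C:4]#[N+:7][C-:5](C)C`, which bears C4, C5 and N7, and partner B is `[CH2:3]=[N:8]CC#N`, which bears C3 and N8. Two bonds form, C4-C3 and C5-N8, while C4-N7 drops to a double bond and C3-N8 drops to a single bond. The product holds a five-membered ring.

How long are the new bonds at the saddle point, and how far has bonding come there? The optimised structure has 2.27 Å for C4-C3 and 2.71 Å for C5-N8 at the transition state. The finished ring has C4-C3 at 1.51 Å at the product end of the path and C5-N8 at 1.49 Å. Bond orders are Wiberg bond orders in the IAO basis and charges are IAO charges, at B3LYP-D3(BJ)/def2-SVP. The new bonds show a C4-C3 bond order of 0.29 at the transition state and a C5-N8 bond order of 0.12. Within the partners, the same structure shows a C3-N8 bond order of 1.68 and an N7-C5 bond order of 1.52. The two forming bonds have made 17% of their change in bond order on average, and the transition state is early.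

Which partner gives electrons to the other? Which pairing of frontier orbitals has the narrower gap? For these orbitals, the gap from the HOMO of partner B to the LUMO of partner A at B3LYP-D3(BJ)/def2-SVP, 7.9 eV, is larger than the gap from the HOMO of partner A to the LUMO of partner B at B3LYP-D3(BJ)/def2-SVP, 4.0 eV. In partner B, the charges run from -0.29 e on N8 at the reactant end of the path to -0.37 e on N8 at the transition state. In partner A, they run from -0.07 e on C4 at the reactant end of the path to 0.03 e on C4 at the transition state.

The next questions concern energy. What follows is electronic energy at ωB97M-V/def2-TZVP on geometries from B3LYP-D3(BJ)/def2-SVP in the gas phase, with each barrier counted from the separated molecules, wherever nothing else is named. What does it cost to bend each partner into shape, and what comes back once the two meet? The electronic distortion energy of partner A at B3LYP-D3(BJ)/def2-SVP in the gas phase, 5.7 kcal/mol, and that of partner B, 5.5 kcal/mol, are about the same. The calculation finds an electronic interaction energy of -17.6 kcal/mol between the two distorted partners at the transition state at B3LYP-D3(BJ)/def2-SVP in the gas phase.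

How high is the barrier? The step has a -2.6 kcal/mol barrier at ωB97M-V/def2-TZVP//B3LYP-D3(BJ)/def2-SVP in the gas phase, in electronic energy, above the separated molecules and a 3.1 kcal/mol barrier at ωB97M-V/def2-TZVP//B3LYP-D3(BJ)/def2-SVP in the gas phase, in electronic energy, above the complex of the two partners. The minus sign means that the saddle point lies below the separated molecules, which first bind to a complex 5.7 kcal/mol below them. Where does the step end? The path closes with a -72.3 kcal/mol reaction energy at ωB97M-V/def2-TZVP//B3LYP-D3(BJ)/def2-SVP in the gas phase, in electronic energy, between the separate, relaxed molecules of the two sides.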